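Which groups sit on or next to the reacting atoms in `CCC[C:11]1=[CH:9][CH2:3][CH:6]=[C:10](C)[CH2:8]1>>CCC[c:11]1[cH:9][cH:3][cH:6][c:10](C)[cH:8]1.[H][H]`? The step drawn here, read from left to right, is a loss of dihydrogen from a cyclohexa-1,4-diene to an arene.

The reactant `CCC[C:11]1=[CH:9][CH2:3][CH:6]=[C:10](C)[CH2:8]1` is a six-membered ring in which two ring carbons, C3 and C8, each carry two hydrogens. C3 stands between C9 and C6, and each of these bears one hydrogen and no further group. C8 stands between two substituted carbons: C11 bears the propyl group and C10 the methyl group.

What are the products? One is `CCC[c:11]1[cH:9][cH:3][cH:6][c:10](C)[cH:8]1`, a benzene ring with the propyl and methyl groups on the two carbons that flank C8. The other is dihydrogen, `[H][H]`.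

Which bonds change? H3-C3 and C8-H8 break, and H3-H8 forms. C3-C9, C3-C6, C11-C8 and C8-C10, drawn single in the reactant, gain double-bond character. C9-C11 and C10-C6, drawn double there, are ring bonds of the arene in the product.

A solvent model enters by single points alone, on the geometries optimised in the gas phase; every barrier here is an electronic energy at B3LYP-D3(BJ)/def2-SVP; every barrier is taken from the reactant at its lowest located minimum. In a conductor-like polarizable continuum model of acetonitrile this step's barrier is 46.1 kcal/mol; in the SMD (solvation model based on density) continuum model of acetonitrile it is 46.4 kcal/mol: the change of model shifts the barrier by +0.3 kcal/mol.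

Looking at all 117 counted steps of this class, the shifts centre on a median of +0.3 kcal/mol, with eight of ten inside +0.2 kcal/mol to +0.3 kcal/mol; this step is one of the counted; it lies at the upper edge of that span.

As for a further step of this class, add 0.3 kcal/mol to the value in the conductor-like model of acetonitrile, and the result estimates that step's barrier in the SMD model of acetonitrile, the margin being 0.1 kcal/mol, the span's greatest distance from the median; that margin is on the change of model alone. For the step at hand, 46.1 kcal/mol plus 0.3 kcal/mol gives 46.4 kcal/mol, the very value computed in the SMD model of acetonitrile, to the tenth; had nothing been added, 0.3 kcal/mol would lie between the two.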